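`C/[CH:6]=[CH:3]\CO.C[C:10](=[O:7])[O:5][OH:9]>>C[C@H:6]1[C@@H:3](CO)[O:9]1.C[C:10]([OH:7])=[O:5]`

`C/[CH:6]=[CH:3]\CO.FC(F)(F)[C:10](=[O:7])[O:5][OH:9]>>C[C@@H:6]1[C@H:3](CO)[O:9]1.FC(F)(F)[C:10]([OH:7])=[O:5]`

The two reactions shown share their class: either one, taken from left to right as drawn, is an epoxidation of an alkene by a peracid (the Prilezhaev reaction).

The methyl member and the trifluoromethyl member both start from the same alkene, an alcohol with a double bond between C6 and C3. Beside it on the left-hand side stands a peracid, in which C10 carries the carbonyl oxygen O7 and also O5, O5 carries O9, and O9 carries H9. That peracid is peracetic acid in the methyl member and trifluoroperacetic acid in the trifluoromethyl member. The right-hand side of each holds an epoxide, whose three-membered ring is made of C6, C3 and O9, and a carboxylic acid: acetic acid in the methyl member, trifluoroacetic acid in the trifluoromethyl member. In both, the right-hand side has three bonds that the left-hand side lacks: C6-O9, C3-O9 and H9-O7. Two bonds are gone: O9-H9 and O9-O5. C6-C3 drops to a single bond, O5-C10 rises to a double bond, and C10-O7 drops to a single bond. The one group changed from one member to the other is the group on C10, methyl or trifluoromethyl. On each side it sits directly on C10, an atom whose bonds to O5 and O7 change.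

Both reaction energies are defined alike: the difference between the separate, relaxed molecules of the two sides, with the left-hand side subtracted; neither kind of energy has structures of its own: structures and harmonic frequencies are those of B3LYP-D3(BJ)/def2-SVP; neither the level nor the medium changes: each number is a reaction energy at B3LYP-D3(BJ)/def2-SVP in the gas phase; lower means further towards the negative; at 1.0 kcal/mol or less apart, two reaction energies are too close to call; zero-point correction means adding, for each molecule, the energy that its harmonic vibrations keep at absolute zero.

For the reaction energy in electronic energy the calculation returns -53.0 kcal/mol for the methyl member and -54.2 kcal/mol for the trifluoromethyl member; the trifluoromethyl member's reaction energy is the lower of the two, by 1.2 kcal/mol.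

In the zero-point-corrected energy, -51.4 kcal/mol is computed as the reaction energy of the methyl member, -52.7 kcal/mol as that of the trifluoromethyl member, so that the trifluoromethyl member lies 1.3 kcal/mol lower.

On paper, the trifluoromethyl member's reaction forwards and the methyl member's backwards add up to an exchange, whose energy is the trifluoromethyl member's reaction energy less the methyl member's.

The shifts from electronic energy to the zero-point-corrected energy are +1.6 kcal/mol (the methyl member) and +1.5 kcal/mol (the trifluoromethyl member); that takes the difference from -1.2 kcal/mol to -1.3 kcal/mol: a change of 0.1 kcal/mol.

The count for this class covers 570 pairs built from 412 reactions: signs aside, the median is 1.5 kcal/mol for a reaction energy's shift and 0.1 kcal/mol for a difference's change, and 0.2 kcal/mol bounds the change in eight pairs out of ten; 314 pairs can be ranked in electronic energy, and in the zero-point-corrected energy the ranking is unchanged in 288, reversed in none and lost, as too close, in 26; that count includes this pair.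

If the pair is a new one of this class, take the difference as it stands in electronic energy and use that value in the zero-point-corrected energy: eight pairs out of ten stay within 0.2 kcal/mol; of the 314 ranked pairs the ranking survives in 288; for a single reaction energy the median shift is 1.5 kcal/mol, two times the difference's 0.1 kcal/mol or more; the counts compare one setting with the other and give no verdict on the harmonic treatment.

Held against that rule, this pair's difference changes by 0.1 kcal/mol, within the rule's 0.2 kcal/mol; the trifluoromethyl member stays the lower member, in electronic energy and in the zero-point-corrected energy.

How often such an estimate holds was counted on some computed cases of the class; for further cases it may hold less often.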